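We start from the drawing: `[N-:7]=[N+:1]=[O:4].Clc1cccc(C[C:9]#[CH:8])c1>>Clc1cccc(C[c:9]2[o:4][n:1][n:7][cH:8]2)c1`. C8 is the terminal alkyne carbon and carries its hydrogen. C9, the inner alkyne carbon, carries a methylene group, and that methylene sits on a benzene ring with a chlorine meta to it. In the other molecule N1 stands in the middle with a formal positive charge, N7 is the end with a formal negative charge, and O4 is the other end. Two bonds form, O4-C9 and N7-C8, and the product holds C9, O4, N1, N7 and C8 in a five-membered ring.

As drawn, from left to right, this step is a 1,3-dipolar cycloaddition of nitrous oxide to an alkyne.

At the saddle point the reacting atoms form a ring of five atoms. The saddle point and the minima on both sides are optimised at B3LYP-D3(BJ)/def2-SVP, and every other level on our board is a single-point energy on those geometries. How high does this saddle point stand above the separated molecules, and how far does that number differ from level to level?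

For all that comes, energies are given in electronic energy at B3LYP-D3(BJ)/def2-SVP in the gas phase and a barrier is counted from the separated molecules, unless something else is named.

We take the levels one at a time, the shifts before the barriers. Going from B3LYP-D3(BJ)/def2-SVP to B3LYP/def2-SVP//B3LYP-D3(BJ)/def2-SVP, in electronic energy in the gas phase, raises the barrier, counted from the separated molecules, by 3.8 kcal/mol. The next name on the board is a new one: going from B3LYP-D3(BJ)/def2-SVP to PBE0-D3(BJ)/def2-TZVP//B3LYP-D3(BJ)/def2-SVP, in electronic energy in the gas phase, raises the barrier, counted from the separated molecules, by 2.8 kcal/mol. Three levels remain, and they share one functional and differ in basis set. Going from B3LYP-D3(BJ)/def2-SVP to ωB97X-D/def2-SVP//B3LYP-D3(BJ)/def2-SVP, in electronic energy in the gas phase, raises the barrier, counted from the separated molecules, by 4.7 kcal/mol. With the second basis set, going from B3LYP-D3(BJ)/def2-SVP to ωB97X-D/def2-TZVP//B3LYP-D3(BJ)/def2-SVP, in electronic energy in the gas phase, raises the barrier, counted from the separated molecules, by 8.1 kcal/mol. With the third, going from B3LYP-D3(BJ)/def2-SVP to ωB97X-D/6-311+G(d,p)//B3LYP-D3(BJ)/def2-SVP, in electronic energy in the gas phase, raises the barrier, counted from the separated molecules, by 5.5 kcal/mol.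

Now the barriers themselves, in the same order. The geometry's own level gives a 22.6 kcal/mol barrier in electronic energy above the separated molecules at B3LYP-D3(BJ)/def2-SVP in the gas phase. Our next line carries a 26.4 kcal/mol barrier in electronic energy above the separated molecules at B3LYP/def2-SVP//B3LYP-D3(BJ)/def2-SVP in the gas phase. Beneath it we write a 25.4 kcal/mol barrier in electronic energy above the separated molecules at PBE0-D3(BJ)/def2-TZVP//B3LYP-D3(BJ)/def2-SVP in the gas phase. The three remaining lines hold a 27.3 kcal/mol barrier in electronic energy above the separated molecules at ωB97X-D/def2-SVP//B3LYP-D3(BJ)/def2-SVP in the gas phase, then a 30.7 kcal/mol barrier in electronic energy above the separated molecules at ωB97X-D/def2-TZVP//B3LYP-D3(BJ)/def2-SVP in the gas phase. The board closes this column with a 28.1 kcal/mol barrier in electronic energy above the separated molecules at ωB97X-D/6-311+G(d,p)//B3LYP-D3(BJ)/def2-SVP in the gas phase.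

What separates the two ends of the step? We keep the same order of levels here too. The calculation has a -46.6 kcal/mol reaction energy in electronic energy between the separate, relaxed molecules of the two sides at B3LYP-D3(BJ)/def2-SVP in the gas phase. Next to it stands a -42.3 kcal/mol reaction energy in electronic energy between the separate, relaxed molecules of the two sides at B3LYP/def2-SVP//B3LYP-D3(BJ)/def2-SVP in the gas phase. Our third line reads across to a -49.0 kcal/mol reaction energy in electronic energy between the separate, relaxed molecules of the two sides at PBE0-D3(BJ)/def2-TZVP//B3LYP-D3(BJ)/def2-SVP in the gas phase. For the last three we write a -49.9 kcal/mol reaction energy in electronic energy between the separate, relaxed molecules of the two sides at ωB97X-D/def2-SVP//B3LYP-D3(BJ)/def2-SVP in the gas phase, then a -44.6 kcal/mol reaction energy in electronic energy between the separate, relaxed molecules of the two sides at ωB97X-D/def2-TZVP//B3LYP-D3(BJ)/def2-SVP in the gas phase. The column ends with a -46.4 kcal/mol reaction energy in electronic energy between the separate, relaxed molecules of the two sides at ωB97X-D/6-311+G(d,p)//B3LYP-D3(BJ)/def2-SVP in the gas phase.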